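`Cl[C:1]([CH:9]=[CH2:5])=[CH2:4].COC(=O)[CH:2]=[CH2:8]`

The bonds change within a ring of six atoms, made up of C1, C4, C2, C8, C5 and C9. Four of them come from the diene `Cl[C:1]([CH:9]=[CH2:5])=[CH2:4]`, which carries chlorine on C1 and reacts in its s-cis form. The other two, C2 and C8, belong to the acrylate `COC(=O)[CH:2]=[CH2:8]`, with the ester group on C2. As drawn, C5-C8 forms and C4-C2 forms. C5-C9, C1-C4 and C8-C2 each drop to a single bond, while C9-C1 rises to a double bond. The product `COC(=O)[C@@H]1CCC=C(Cl)C1` is a cyclohexene, and the saddle point treated here is the exo one.

How high is the barrier of this step, and what does the answer depend on? One saddle point can be quoted with several numbers, and a convention has to come before any of them: unless something else is named, an energy here is an electronic energy at ωB97M-V/def2-TZVP on geometries from B3LYP-D3(BJ)/def2-SVP in the gas phase, and a barrier is counted from the separated molecules. On that convention the calculation gives a barrier in electronic energy above the separated molecules at ωB97M-V/def2-TZVP//B3LYP-D3(BJ)/def2-SVP in the gas phase that comes to 17.2 kcal/mol.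

What happens as the kind of energy is changed? With the vibrational ground state included, the same saddle point has a barrier in electronic energy with zero-point energy above the separated molecules at ωB97M-V/def2-TZVP//B3LYP-D3(BJ)/def2-SVP in the gas phase that comes to 19.0 kcal/mol. The enthalpy of activation is the difference in enthalpy between the transition state and the starting molecules, thermal contributions included. For this step it appears as a barrier in enthalpy above the separated molecules at ωB97M-V/def2-TZVP//B3LYP-D3(BJ)/def2-SVP in the gas phase that comes to 18.2 kcal/mol. The free energy comes next, with a barrier in free energy (harmonic, 1 atm) above the separated molecules at ωB97M-V/def2-TZVP//B3LYP-D3(BJ)/def2-SVP in the gas phase that comes to 31.9 kcal/mol. How much depends on the handling of the low modes? Their alternative treatment leads to a barrier in free energy (low modes after Grimme, 1 atm) above the separated molecules at ωB97M-V/def2-TZVP//B3LYP-D3(BJ)/def2-SVP in the gas phase that comes to 32.6 kcal/mol. The standard state is a further choice, and the harmonic value then becomes a barrier in free energy (harmonic, 1 M) above the separated molecules at ωB97M-V/def2-TZVP//B3LYP-D3(BJ)/def2-SVP in the gas phase that comes to 30.0 kcal/mol. At the geometry's own level, going from electronic energy to free energy (harmonic, 1 M) at B3LYP-D3(BJ)/def2-SVP in the gas phase raises the barrier, counted from the separated molecules, by 12.7 kcal/mol.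

What do other levels return for identical geometries? Set side by side, with the saddle point and the minima on both sides kept as optimised at B3LYP-D3(BJ)/def2-SVP, the barrier in electronic energy above the separated molecules in the gas phase comes to 10.9 kcal/mol at B3LYP-D3(BJ)/def2-SVP, 14.0 kcal/mol at B3LYP-D3(BJ)/def2-TZVP, 16.2 kcal/mol at M06-2X/def2-TZVP and 17.2 kcal/mol at ωB97M-V/def2-TZVP. Against the level of the geometries, in electronic energy in the gas phase, the change from B3LYP-D3(BJ)/def2-SVP to B3LYP-D3(BJ)/def2-TZVP//B3LYP-D3(BJ)/def2-SVP raises the barrier, counted from the separated molecules, by 3.1 kcal/mol. Likewise, in electronic energy in the gas phase, the change from B3LYP-D3(BJ)/def2-SVP to M06-2X/def2-TZVP//B3LYP-D3(BJ)/def2-SVP raises the barrier, counted from the separated molecules, by 5.3 kcal/mol.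

The medium is the remaining variable. For the first continuum, going from the gas phase to a conductor-like polarizable continuum model of toluene at B3LYP-D3(BJ)/def2-SVP, in electronic energy, moves the barrier, counted from the separated molecules, by 0.4 kcal/mol, which counts as about the same. For the second, going from the gas phase to a conductor-like polarizable continuum model of acetonitrile at B3LYP-D3(BJ)/def2-SVP, in electronic energy, moves the barrier, counted from the separated molecules, by 0.8 kcal/mol, which counts as about the same.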